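Which of the two ways has the lower barrier when furan adds to this bromo ester, endo or exo?

A good question, and we can start with the drawings before any number. The diene, `o1[cH:6][cH:2][cH:1][cH:5]1`, is a five-membered ring of four carbons and one oxygen. C5 and C6 are the two carbons bonded to that oxygen, each with one hydrogen, and C1 and C2 lie between them. The other partner, `COC(=O)[C:3](Br)=[CH2:4]`, has its double bond between C4 and C3. C4 is a bare methylene end, while C3 carries a bromine atom and the methyl ester group.

Now look at what has to happen. Two bonds form, C6-C4 and C5-C3. C4-C3 drops to a single bond, as do C6-C2 and C1-C5, and C2-C1 rises to a double bond. The oxygen ends up bridging C5 and C6, and C3 keeps both of its groups.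

Here is the point of your question: both paths make and break exactly the same bonds. They go by different names, endo for `COC(=O)[C@@:3]1(Br)[CH2:4][C@H:6]2[CH:2]=[CH:1][C@@H:5]1O2` and exo for `COC(=O)[C@:3]1(Br)[CH2:4][C@H:6]2[CH:2]=[CH:1][C@@H:5]1O2`, and these two products differ only in the configuration at C3. At both transition states the reacting atoms form a ring of six atoms, and in both the ester carbonyl group is s-cis to the reacting C4-C3 double bond.

So what might one foresee from the structures alone? The forecaster reasoned that the two paths would differ only in how the two groups on C3 were placed against the furan ring. It expected that any overlap between the ester group and the ring on the endo path would be slight. The forecaster judged that bromine on the exo path would bring some repulsion and also some attraction. It reasoned that neither placing would give a clean advantage, and that the two barriers should come out close together.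

Now the energies. Energies are given in electronic energy at ωB97M-V/def2-TZVP//B3LYP-D3(BJ)/def2-SVP in the gas phase, unless something else is named, and a barrier is counted from the separated molecules. The blind forecast that the two barriers would come out about the same holds: the barrier in electronic energy above the separated molecules at ωB97M-V/def2-TZVP//B3LYP-D3(BJ)/def2-SVP in the gas phase on the endo path, 18.0 kcal/mol, and that on the exo path, 18.8 kcal/mol, are about the same.

Put as a gap, the barrier in electronic energy above the separated molecules at ωB97M-V/def2-TZVP//B3LYP-D3(BJ)/def2-SVP in the gas phase of the exo path and that of the endo path lie 0.8 kcal/mol apart, which counts as about the same. The endo path and the exo path lie too close to name a winner.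

Turning to the products, the reaction energy in electronic energy between the separate, relaxed molecules of the two sides at ωB97M-V/def2-TZVP//B3LYP-D3(BJ)/def2-SVP in the gas phase on the endo path, -15.3 kcal/mol, and that on the exo path, -15.0 kcal/mol, are about the same.

That leaves the transition states themselves, and the question of how far each forming bond has come. Charges are IAO charges and bond orders are Wiberg bond orders in the IAO basis, at B3LYP-D3(BJ)/def2-SVP. C6-C4 is further along than C5-C3 at the endo transition state, and C6-C4 is further along than C5-C3 at the exo transition state.

Where does each saddle point sit between the two sides? The transition state is central in both paths.

Next, compare the bond progress and the charges directly: the two paths are about the same in the share of its change in bond order that C6-C4 has made, the share of its change in bond order that C5-C3 has made, the charge on C6, the charge on C5, the charge on C4 and the charge on C3, all at the transition state.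

A last comparison takes the energies from the geometry optimisation itself: the barrier in electronic energy above the separated molecules at B3LYP-D3(BJ)/def2-SVP in the gas phase on the endo path, 13.7 kcal/mol, and that on the exo path, 14.3 kcal/mol, are about the same.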